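`C[C:6](=[C-:2]/[NH+:3]=[CH:8]/O)[CH3:7]`

Student: How high is the barrier when a methyl group travels from C6 to C8 in `C[C:6]([CH3:7])=[C-:2]/[NH+:3]=[CH:8]/O`, and what does the transition state look like?

Tutor: Let me start where a forecaster started who saw only the drawn structures. The forecaster thought of the step as a methyl group moving within one molecule, across the chain that runs from C6 through C2 and N3 to C8. The drawing shows a formal negative charge on C2 and a formal positive charge on N3. The product, `CC#CNC(C)O`, carries no formal charges. In the labelled form, `C[C:6](=[C-:2]/[NH+:3]=[CH:8]/O)[CH3:7]>>C[C:6]#[C:2][NH:3][CH:8](O)[CH3:7]`, you can follow the atoms: C7-C6 breaks, C8-C7 forms, and the methyl carbon C7 ends up on the carbon that bears the hydroxyl group.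

The forecaster reasoned that a methyl shift should be costly in itself. It pictured the migrating carbon held between two carbons that lie several atoms apart, and it thought that the chain would have to bend while C2 would be trying to become linear. The forecaster judged that neither the hydroxyl group nor the remaining methyl group would relieve this. It expected the barrier to be tempered by the energy released on going from a charged species to a neutral one. For the geometry, the forecaster assumed that a partly bonded methyl group would sit at a stretched distance from each partner. It expected the breaking bond to be the shorter of the two, since the release of energy should pull the saddle point toward the reactant. The forecaster concluded that the reorganisation of the chain would keep the transition state in the middle of the path.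

Now to the calculation, beginning with geometry. The breaking bond starts with C7-C6 at 1.51 Å at the reactant end of the path. The optimised saddle point has C7-C6 at 2.09 Å at the transition state. On this distance, the forecast of 2.05 Å for C7-C6 came out 0.04 Å too short, which counts as a hit. The other partner of the methyl carbon is C8, and here the structure shows C8-C7 at 2.18 Å. The forecast of 2.25 Å for C8-C7 came out 0.07 Å too long, which counts as a hit. The saddle point is characterised by a single imaginary frequency of 663i cm-1.

Distances alone do not tell you how much bonding there is, and for that we need a convention: the bond orders are of Wiberg's kind, in the IAO basis and the charges are IAO charges, at B3LYP-D3(BJ)/def2-SVP. In these terms the methyl carbon is tied to its two partners by a bond order of 0.48 for C7-C6 at the transition state and a bond order of 0.41 for C8-C7. Measured against the whole change, the two forming and breaking bonds have made 47% of their change in bond order on average. As for where the saddle point lies on the path, the blind forecast that the transition state would be central holds: the transition state is central.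

That leaves your question about height. A word on bookkeeping comes before any energy: energies are given in electronic energy at ωB97M-V/def2-TZVP//B3LYP-D3(BJ)/def2-SVP in the gas phase, unless something else is named, and a barrier is counted from the minimum at the reactant end of the path. The whole step ends with a reaction energy of -35.3 kcal/mol in electronic energy between the minima at the two ends of the path at ωB97M-V/def2-TZVP//B3LYP-D3(BJ)/def2-SVP in the gas phase. Two other functionals were tried on the same geometries, and one of them gives a 49.1 kcal/mol barrier in electronic energy above the minimum at the reactant end of the path at M06-2X/def2-TZVP//B3LYP-D3(BJ)/def2-SVP in the gas phase. The climb you asked about comes out as a 48.2 kcal/mol barrier in electronic energy above the minimum at the reactant end of the path at ωB97M-V/def2-TZVP//B3LYP-D3(BJ)/def2-SVP in the gas phase. Set against that value, the blind forecast of 48.0 kcal/mol for the barrier in electronic energy above the minimum at the reactant end of the path at ωB97M-V/def2-TZVP//B3LYP-D3(BJ)/def2-SVP in the gas phase came out 0.2 kcal/mol too low, which counts as a hit.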